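`C[C:9](=[O:6])/[C:5](C)=[N:4]\[CH2:8][OH:2]`

Let us put the bond changes on the board. C9-O2 forms and C5-O6 forms, while C8-O2 breaks. Those are the three changes that the drawing demands, and we write the whole step as `C[C:9](=[O:6])/[C:5](C)=[N:4]\[CH2:8][OH:2]>>C[C:9]1([OH:2])[O:6][C:5]1(C)[N:4]=[CH2:8]`.

Now we read the reactant, `C[C:9](=[O:6])/[C:5](C)=[N:4]\[CH2:8][OH:2]`. The hydroxyl oxygen O2 sits on the methylene carbon C8, C8 is bonded to N4, N4 is double-bonded to C5, and C5 carries the carbonyl carbon C9 with its oxygen O6. In the product, `C[C:9]1([OH:2])[O:6][C:5]1(C)[N:4]=[CH2:8]`, the hydroxyl group has moved to C9. O6 bridges C9 and C5, so a ring of three atoms has closed in the drawn molecule. Along the way C9-O6 drops to a single bond, C5-N4 drops to a single bond, and C8-N4 rises to a double bond. At the saddle point the reacting atoms form a ring of six atoms: O2, C8, N4, C5, C9 and O6.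

Before any energy goes on the board we fix our convention: unless something else is named, an energy here is an electronic energy at B3LYP-D3(BJ)/def2-SVP in the gas phase, and a barrier is counted from the minimum at the reactant end of the path. The saddle point and the minima on both sides of it were optimised at that level, and every other level is a single point on those structures.

How high is the climb from the reactant minimum? For this step the calculation finds a barrier of 43.4 kcal/mol in electronic energy above the minimum at the reactant end of the path at B3LYP-D3(BJ)/def2-SVP in the gas phase. Where does the product minimum lie? We write down a reaction energy of 15.4 kcal/mol in electronic energy between the minima at the two ends of the path at B3LYP-D3(BJ)/def2-SVP in the gas phase.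

What do we get at the level next in name? The single points give a barrier of 43.9 kcal/mol in electronic energy above the minimum at the reactant end of the path at B3LYP/def2-SVP//B3LYP-D3(BJ)/def2-SVP in the gas phase, and beside it stands a reaction energy of 14.9 kcal/mol in electronic energy between the minima at the two ends of the path at B3LYP/def2-SVP//B3LYP-D3(BJ)/def2-SVP in the gas phase. As for the shift, set against B3LYP-D3(BJ)/def2-SVP, B3LYP/def2-SVP//B3LYP-D3(BJ)/def2-SVP moves the barrier, counted from the minimum at the reactant end of the path, by 0.5 kcal/mol, which counts as about the same, both in electronic energy in the gas phase.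

And the remaining level? Here we note a barrier of 46.3 kcal/mol in electronic energy above the minimum at the reactant end of the path at ωB97M-V/def2-TZVP//B3LYP-D3(BJ)/def2-SVP in the gas phase, along with a reaction energy of 12.6 kcal/mol in electronic energy between the minima at the two ends of the path at ωB97M-V/def2-TZVP//B3LYP-D3(BJ)/def2-SVP in the gas phase. Set against B3LYP-D3(BJ)/def2-SVP, ωB97M-V/def2-TZVP//B3LYP-D3(BJ)/def2-SVP raises the barrier, counted from the minimum at the reactant end of the path, by 2.9 kcal/mol, both in electronic energy in the gas phase.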